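A student asks: in this step, which bonds change between the phenyl triazine and the alkyne, and how high is the barrier?

Let us start from the drawing: `c1ccc(-[c:6]2nc[cH:8][n:4][n:9]2)cc1.CS[C:1]#[CH:2]>>CS[c:1]1[c:6](-c2ccccc2)nc[cH:8][cH:2]1.[N:4]#[N:9]`. On the ring of `c1ccc(-[c:6]2nc[cH:8][n:4][n:9]2)cc1`, C6 carries the phenyl group and has N9 and an unlabelled ring nitrogen as neighbours. C8 carries a hydrogen and has N4 as one neighbour. In `[CH:2]#[C:1]SC`, C1 carries the methylthio group through its sulfur, and C2, at the other end of the triple bond, carries a hydrogen.

As drawn, from left to right, this step is a Diels-Alder reaction of a triazine or pyridazine with an alkyne in which dinitrogen leaves in the same kinetic step.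

From the saddle point the path followed at this level leads down to the aromatic ring and dinitrogen and passes the bicyclic adduct's geometry without stopping at a minimum.

Now take the changes one at a time. In the six-membered ring of the triazine, N9 and N4 are bonded to each other, and this pair links C6 to C8. Two bonds form: C6-C1 and C8-C2. Two bonds break: C6-N9 and N4-C8. The pair N9 and N4 departs as dinitrogen, `[N:4]#[N:9]`, in which N9-N4 is a triple bond. C1-C2, triple in the alkyne, is a bond of the new ring in `CS[c:1]1[cH:2][cH:8]cn[c:6]1-c1ccccc1`. That new ring is a pyridine, with six members: C1, C2, C8, C6, the unlabelled nitrogen and the unlabelled ring carbon. In it, C1 bears the methylthio group, C6 the phenyl group, and C2 and C8 a hydrogen each.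

In this class two molecules meet at the saddle point; level, geometries and harmonic frequencies: B3LYP-D3(BJ)/def2-SVP, gas phase; both barriers count from the separated molecules. Vibrations keep half a quantum each even at absolute zero: the zero-point energy; its change on the way to the saddle point goes into the barrier. The electronic barrier of this step, 17.7 kcal/mol, becomes 18.1 kcal/mol with zero-point energy: the correction amounts to +0.4 kcal/mol. 40 steps of the class are counted: their median correction is +0.7 kcal/mol, and four of five run from +0.4 kcal/mol to +1.1 kcal/mol; this step's correction lies at the lower end of that range. With 0.7 kcal/mol added, the electronic barrier met the barrier with zero-point energy within 0.4 kcal/mol in at least four of five counted steps; the same serves for a further step of the class. Applied here the rule yields 18.4 kcal/mol, the calculation 18.1 kcal/mol; that leaves 0.3 kcal/mol, which is inside the margin.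

How often such an estimate holds was counted on some computed cases of the class; for further cases it may hold less often.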